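Both reacting carbons of `COC(=O)[C:7]1=[C:6](C(F)(F)F)[C@@H:2]2[C:5](F)=[CH:4][C@H:11]1[C:8](=O)[O:1]2` are bridgehead carbons, and each carries one hydrogen. C2 bears the ring oxygen O1 and stands between C5, which carries fluorine, and C6, which carries the trifluoromethyl group. C11 bears the carbonyl carbon C8 and stands between C4, which carries a hydrogen, and C7, which carries the methyl ester group. The right-hand side of the step holds `O=[C:8]=[O:1]` and `COC(=O)[c:7]1[cH:11][cH:4][c:5](F)[cH:2][c:6]1C(F)(F)F`. As drawn, from left to right, this step is a retro-Diels-Alder loss of carbon dioxide from the bicyclic adduct of a 2-pyrone and an alkyne.

The reactant has a six-membered carbon ring, spanned across opposite corners by a bridge of one carbonyl carbon and one oxygen. C11-C8 and C2-O1 break, and the bridge leaves as one molecule, carbon dioxide. O1-C8 rises to a double bond, and C8 then has two double bonds to oxygen. No new bond joins a pair of atoms that stood apart in the reactant. C2 and C11, each bound to four atoms on the left, are each bound to three on the right. In the carbon ring, C11-C4, C11-C7, C5-C2 and C2-C6 are single bonds on the left, and each gains double-bond character. C4-C5 and C7-C6 are double bonds on the left, and on the right all six ring bonds belong to one benzene ring. The product is a methyl benzoate, with the trifluoromethyl group on C6, next to the ester-bearing C7, and fluorine on C5, across the ring from C7.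

Each reaction energy is taken between the separate, relaxed molecules of the two sides; the energies are electronic, in the gas phase; both levels are run on one set of geometries, from B3LYP-D3(BJ)/def2-SVP. For this step the calculation gives a reaction energy of -56.3 kcal/mol at B3LYP/def2-SVP and of -50.9 kcal/mol at B3LYP-D3(BJ)/def2-SVP; that is a shift of +5.4 kcal/mol. For this class (367 counted steps), the same change of level shifts the reaction energy by +5.7 kcal/mol in the median, by +5.4 kcal/mol to +6.4 kcal/mol in eight of ten; this step is among those counted and lies at the lower end of that span. With a further step of this class in hand, add 5.7 kcal/mol to its reaction energy at B3LYP/def2-SVP to estimate the one at B3LYP-D3(BJ)/def2-SVP, usually to within 0.7 kcal/mol, as far as that span reaches from the median; it is the shift's spread that the margin measures: how near either level comes to the true value is another matter. For this step the rule yields -56.3 kcal/mol plus 5.7 kcal/mol, that is -50.6 kcal/mol; at B3LYP-D3(BJ)/def2-SVP the calculation gives -50.9 kcal/mol, a gap of 0.3 kcal/mol, inside the margin.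

How often such an estimate holds was counted on some computed cases of the class; for further cases it may hold less often.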